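How far along its path does the saddle point of the step `[CH:6]#[N+:5][NH-:1].CC(C)/[CH:2]=[CH:4]/[N+](=O)[O-]>>CC(C)[C@H:2]1[NH:1][N:5]=[CH:6][C@@H:4]1[N+](=O)[O-]` lie, and where does that put this step among the steps of its class?

Two bonds have to form, C6-C4 and N1-C2, and none is drawn as breaking. C6-N5 drops to a double bond, and C4-C2 drops to a single bond. As drawn, from left to right, this step is a 1,3-dipolar cycloaddition of a nitrile imine to an alkene.

The nitrile imine `[CH:6]#[N+:5][NH-:1]` is a chain of three heavy atoms. C6 carries one hydrogen and is triply bonded to N5, which bears the formal positive charge. N1 carries one hydrogen and the formal negative charge. Each end of this chain therefore bears hydrogen as its one substituent.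

The alkene `CC(C)/[CH:2]=[CH:4]/[N+](=O)[O-]` has its double bond between C2 and C4, and each of these two carbons carries one hydrogen. C2 bears an isopropyl group, joined through the carbon that carries its two methyl groups. C4 bears a nitro group, joined through its nitrogen, which has a formal positive charge of its own, with a formal negative charge on one of its oxygens. As drawn, the isopropyl group and the nitro group stand on opposite sides of the double bond.

The new bonds pair the ends of the two molecules in one definite way. C6, the carbon end of the nitrile imine, goes to C4, the carbon with the nitro group. N1, the nitrogen end, goes to C2, the carbon with the isopropyl group.

The product `CC(C)[C@H:2]1[NH:1][N:5]=[CH:6][C@@H:4]1[N+](=O)[O-]` is a five-membered ring of three carbons and two nitrogens, running from C2 through N1, N5, C6 and C4 and back to C2. Its one ring double bond lies between N5 and C6. N1 and C6 each keep their hydrogen, the formal charges on N1 and N5 are gone, and the nitro group keeps its own. C2 and C4 are neighbours in the ring, each now a stereocentre with one hydrogen, and they hold the isopropyl group and the nitro group. At the saddle point, the reacting atoms form a ring of five atoms.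

How far a bond has come means the share that it has made of its change in Wiberg bond order between the path's two ends; energies are electronic, at B3LYP-D3(BJ)/def2-SVP, in the gas phase, counted from the complex of the two partners. The barrier comes to 10.0 kcal/mol, the reaction energy to -53.7 kcal/mol. The saddle point has C6-C4 at 2.37 Å (bond order 0.22) and N1-C2 at 2.29 Å (bond order 0.27). On the mean the two forming bonds have come 25% of their way at the saddle point; the 273 steps of its class computed alike show a median of 23%, eight of ten between 19% and 26%: this step lies at the upper edge of that span, within a point of its end. Up to a reaction energy of -56.0 kcal/mol, their median, these steps make up the more downhill half, with saddle points at a median of 22%; the other half at 25%: in this class the bonds have come less far at the saddle points of the more downhill steps; this step is of the less downhill half. Three classes, computed alike and ordered by their median reaction energies, each with that median and, behind it, the median of how far the bonds have come at its saddle points: this step's class, 273 steps: -56.0 kcal/mol, 23%; a hetero-Diels-Alder reaction of a diene with a heterodienophile, 614 steps: -15.4 kcal/mol, 43%; a [2+2] cycloreversion of a beta-lactone to a ketene and a carbonyl compound, 143 steps: +25.4 kcal/mol, 62%. Within 4 points of the median of this step's class: there lie eight of ten or more of its steps, and so much a next step of the class has to allow for; less far the more downhill that next step is.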